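`C[C:7]1=[CH:9][C@@H:3]2[C:5](=O)[O:4][C@H:11]1[C:8](Br)=[CH:2]2`

Two bonds have to break, C3-C5 and C11-O4, and no bond between previously unbonded atoms has to form, in the reaction `C[C:7]1=[CH:9][C@@H:3]2[C:5](=O)[O:4][C@H:11]1[C:8](Br)=[CH:2]2>>C[c:7]1[cH:9][cH:3][cH:2][c:8](Br)[cH:11]1.O=[C:5]=[O:4]`. The step drawn here, read from left to right, is a retro-Diels-Alder loss of carbon dioxide from the bicyclic adduct of a 2-pyrone and an alkyne. The reactant `C[C:7]1=[CH:9][C@H:3]2[CH:2]=[C:8](Br)[C@@H:11]1[O:4][C:5]2=O` is a bridged lactone: a six-membered carbon ring spanned by a two-atom bridge made of a carbonyl carbon and an ester oxygen. C5 is that carbonyl carbon and O4 that oxygen, and the bridge ends at C3 and C11, the two bridgeheads, each of which bears one hydrogen. The ring has two drawn double bonds, C7-C9 and C2-C8; the methyl group stands on C7 and the bromine on C8. The product side holds two molecules. One is `C[c:7]1[cH:9][cH:3][cH:2][c:8](Br)[cH:11]1`, a bromotoluene with its two substituents meta to each other, in which the six carbons of the former ring make up a benzene ring. The other is `O=[C:5]=[O:4]`, carbon dioxide, built from C5, O4 and the carbonyl oxygen. With C3-C5 and C11-O4 gone, O4-C5 rises to a double bond. In the ring, C3-C9, C3-C2, C7-C11 and C11-C8 gain double-bond character, while C9-C7 and C2-C8 cease to be localised double bonds. Everything here is at B3LYP-D3(BJ)/def2-SVP in the gas phase, the geometries and harmonic frequencies too; both reaction energies are taken between the separate, relaxed molecules of the two sides, the reactant side's energy being taken off the product side's; the class is one in which one molecule becomes two; free energies are for ideal gases at 298.15 K, each species at 1 atm. This step's reaction energy: -47.3 kcal/mol in electronic energy, -61.6 kcal/mol in free energy; the correction is -14.3 kcal/mol. By itself the entropy term is -13.0 kcal/mol: each of the two products has translation and rotation of its own, where the one reactant had a single share; the remaining -1.3 kcal/mol of the correction comes from zero-point energy and thermal enthalpy. Whatever the class, over 8,144 computed steps in which one molecule becomes two, the largest with 24 non-hydrogen atoms, the median correction is -15.1 kcal/mol, four in five from -17.1 kcal/mol to -13.3 kcal/mol; a step of an unknown class can go by this: take 15.1 kcal/mol off its electronic reaction energy, give or take 2.0 kcal/mol. That margin comes from the steps counted, most of which lose a small molecule, and does not hold for every class: many steps that split a molecule take off about 18 kcal/mol. -13.5 kcal/mol is the median correction of 367 counted steps of this one class; four in five of them lie from -14.4 kcal/mol to -12.9 kcal/mol; this step lies inside that range. The reaction energy in free energy of a further step of this class is estimated by its electronic reaction energy less 13.5 kcal/mol, the margin being 0.9 kcal/mol (how far that range reaches from its median); such a margin covers the correction alone and says nothing of how accurate either reaction energy is. Worked on this step, the rule by the count of molecules gives -62.4 kcal/mol; computed: -61.6 kcal/mol; 0.8 kcal/mol apart, inside the count's margin of 2.0 kcal/mol. By the class's rule the estimate is -47.3 kcal/mol less 13.5 kcal/mol, or -60.8 kcal/mol: a gap of 0.8 kcal/mol to the computed -61.6 kcal/mol, inside that rule's margin of 0.9 kcal/mol; of the two rules neither lands nearer.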